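`C=[C:1](N)/[C:6](=[CH:2]/C)[NH2:4]`

C1-C2 to make and C6-C1 to break: you will find both in the drawing of this step, `C=[C:1](N)/[C:6](=[CH:2]/C)[NH2:4]>>C=[C:1](N)[CH:2](C)[C-:6]=[NH2+:4]`. Sorted by what happens to the bonds, this step stands with steps that start from one molecule, from a public data set, recomputed at one level, in which likewise a carbon-carbon bond forms, a carbon-carbon bond breaks, a carbon-nitrogen single bond becomes a double bond and a carbon-carbon double bond becomes a single bond. The sorting looks at the changing bonds and at which of them share an atom, at nothing beyond in the molecule; the members hold up to 10 non-hydrogen atoms.

Now look at the left-hand side with me. What is this molecule? It is an open chain of five carbons, a diene with two amino groups, and its two carbon-carbon double bonds are joined through the single bond C6-C1. What sits at each reacting atom? C1 carries a methylene end, held by a double bond, and one of the amino groups. C6 carries the other amino group, whose nitrogen is N4, and has its double bond to C2. C2 carries one hydrogen and a methyl group.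

What happens at C1? C6-C1 breaks and the new bond C1-C2 forms, so you see C1 exchange C6 for C2 as its neighbour. And at C6? C6-C2 drops to a single bond, and C6-N4 rises to a double bond. What is new in the product? C2 now has four single bonds, C6 bears a formal negative charge, and N4 bears a formal positive charge. And the shape at the saddle point? There C1, C2 and C6 form a three-membered ring, and N4 lies outside it.

In this class one molecule passes through the saddle point; level, geometries and harmonic frequencies: B3LYP-D3(BJ)/def2-SVP, gas phase; both barriers count from the minimum at the reactant end of the path. Vibrations keep half a quantum each even at absolute zero: the zero-point energy; its change on the way to the saddle point goes into the barrier. -2.0 kcal/mol: that is the correction of this step, whose barrier is 70.9 kcal/mol in electronic energy and 68.9 kcal/mol with zero-point energy. 110 steps counted for the class: a median correction of -2.0 kcal/mol, four in five between -2.6 kcal/mol and -1.6 kcal/mol; this step's correction lies inside that range. Taking 2.0 kcal/mol off the electronic barrier of each of these steps gave the one with zero-point energy to within 0.6 kcal/mol in at least four cases in five: the margin to keep. Here: 68.9 kcal/mol with the median correction, 68.9 kcal/mol by the calculation: 0.0 kcal/mol apart, inside the margin.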